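`C[C:7](C)(/[CH:3]=[CH:9]/c1ccco1)[O:2][C:4]#[N:6]`

How far does the barrier of this one step differ from one level of theory to another?

Let us begin with the molecule as drawn. C7 carries two methyl groups and is bonded to O2 and to C3. O2 holds the cyano group, in which C4 is triple-bonded to N6. C3 is double-bonded to C9, and C9 bears a furan ring. Here is the step: `C[C:7](C)(/[CH:3]=[CH:9]/c1ccco1)[O:2][C:4]#[N:6]>>C[C:7](C)=[CH:3][C@@H:9](c1ccco1)[N:6]=[C:4]=[O:2]`

The step drawn here, read from left to right, is a [3,3]-sigmatropic rearrangement of an allylic cyanate or thiocyanate to an isocyanate or isothiocyanate.

Read across the arrow and you can name the changes. N6-C9 is the new bond, and O2-C7 breaks. C3-C9 drops to a single bond, and C7-C3 rises to a double bond. C4-O2 rises to a double bond as well, and N6-C4 goes from a triple to a double bond. At the saddle point the reacting atoms form a ring of six atoms.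

The saddle point and the minima on both sides were optimised at B3LYP-D3(BJ)/def2-SVP. Every other level here is a single point on those structures. How high is the barrier at the level of the optimisation? What do the other two levels give? And what happens to the energy of the whole step?

What follows is electronic energy at B3LYP-D3(BJ)/def2-SVP in the gas phase, with each barrier counted from the reactant at its lowest located minimum, wherever nothing else is named.

Start with the level of the optimisation, where the step has an 8.0 kcal/mol barrier above the reactant at its lowest located minimum, in electronic energy at B3LYP-D3(BJ)/def2-SVP in the gas phase. A single point at PBE0-D3(BJ)/def2-SVP gives an 11.8 kcal/mol barrier above the reactant at its lowest located minimum, in electronic energy at PBE0-D3(BJ)/def2-SVP//B3LYP-D3(BJ)/def2-SVP in the gas phase. Next, a single point at M06-2X/6-311+G(d,p) gives a 16.2 kcal/mol barrier above the reactant at its lowest located minimum, in electronic energy at M06-2X/6-311+G(d,p)//B3LYP-D3(BJ)/def2-SVP in the gas phase.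

Now the whole step, from `CC(C)(/C=C/c1ccco1)OC#N` to `CC(C)=C[C@H](N=C=O)c1ccco1`. The optimisation level assigns it a -20.6 kcal/mol reaction energy between the reactant and the product, each at its lowest located minimum, in electronic energy at B3LYP-D3(BJ)/def2-SVP in the gas phase. The second level brings a -23.1 kcal/mol reaction energy between the reactant and the product, each at its lowest located minimum, in electronic energy at PBE0-D3(BJ)/def2-SVP//B3LYP-D3(BJ)/def2-SVP in the gas phase. The third level brings a -15.7 kcal/mol reaction energy between the reactant and the product, each at its lowest located minimum, in electronic energy at M06-2X/6-311+G(d,p)//B3LYP-D3(BJ)/def2-SVP in the gas phase.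

You asked how far the barriers differ, so let us return to them and keep the same order of levels. With B3LYP-D3(BJ)/def2-SVP as the reference, PBE0-D3(BJ)/def2-SVP//B3LYP-D3(BJ)/def2-SVP gives a barrier, counted from the reactant at its lowest located minimum, that is 3.8 kcal/mol higher, in electronic energy in the gas phase. For the remaining level, with B3LYP-D3(BJ)/def2-SVP as the reference, M06-2X/6-311+G(d,p)//B3LYP-D3(BJ)/def2-SVP gives a barrier, counted from the reactant at its lowest located minimum, that is 8.2 kcal/mol higher, in electronic energy in the gas phase.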